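Question: for the reaction `c1ccc(O[C:9]2=[CH:2][C@@H:8]3CC[C@H:3]2[C:4]3=[O:7])cc1>>[O+:7]#[C-:4].c1ccc(O[C:9]2=[CH:3]CC[CH:8]=[CH:2]2)cc1`, which bonds change between the labelled atoms, and what barrier does the calculation give for the step?

As drawn, the ketone carbon C4 bears O7 and stands between two ring-junction carbons, C8 and C3, each of which carries one hydrogen. A phenoxy group sits on C9, which is joined to C3 and double-bonded to C2; C2 carries one hydrogen and is joined to C8.

The step drawn here, read from left to right, is a cheletropic loss of carbon monoxide from a cyclic ketone to a diene.

The reactant `[O:7]=[C:4]1[C@@H:3]2CC[C@H:8]1[CH:2]=[C:9]2Oc1ccccc1` is a bicyclic ketone. Three bridges link C8 and C3: C4 alone, the pair C2 and C9, and a chain of two methylene groups. C4 belongs to two five-membered rings: one holds C4, C8, C2, C9 and C3, the other C4, C8, C3 and the two methylene carbons. The ring without C4 has six members.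

In the step, C8-C4 breaks, and C3-C4 breaks in the same step. C4 and O7 leave as carbon monoxide, `[C-:4]#[O+:7]`, and C4-O7 rises to a triple bond. C8-C2 rises to a double bond, C9-C3 rises to a double bond, and C2-C9 drops to a single bond.

The new organic molecule is the diene `[CH:8]1=[CH:2][C:9](Oc2ccccc2)=[CH:3]CC1`, a six-membered carbon ring with the phenoxy group on C9, an inner carbon of the diene. C8 and C3 are now the two ends of the diene; each bears one hydrogen and one methylene group.

Both barriers count from the reactant at its lowest located minimum, at B3LYP-D3(BJ)/def2-SVP in the gas phase, with geometries and harmonic frequencies of that level; in this class one molecule passes through the saddle point. Vibrations keep half a quantum each even at absolute zero: the zero-point energy; its change on the way to the saddle point goes into the barrier. In electronic energy 33.6 kcal/mol, with zero-point energy 31.1 kcal/mol: this reaction's correction comes to -2.5 kcal/mol. Over 383 counted reactions of the class: a median of -2.5 kcal/mol, -2.8 kcal/mol to -2.3 kcal/mol for four in five. Among these reactions a correction of -2.5 kcal/mol brought the electronic barrier to the one with zero-point energy, within a margin of 0.3 kcal/mol, in at least four cases in five. Here: 31.1 kcal/mol with the median correction, 31.1 kcal/mol by the calculation: 0.0 kcal/mol apart, inside the margin.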